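Question: for the rearrangement `C[C:9](C)=[CH:7][C@H:6](O)[CH:8]=O>>C[C:9](C)([CH:8]=O)/[CH:7]=[CH:6]\O`, how high is the barrier, how long are the two changing carbon-carbon bonds at the saddle point, and where along the path does the saddle point lie?

The forecaster pictured a formyl group wandering across a three-carbon allyl unit. As drawn, the aldehyde carbon C8 is bonded in `C[C:9](C)=[CH:7][C@H:6](O)[CH:8]=O` to C6, the carbon that bears the hydroxy group. In `C[C:9](C)([CH:8]=O)/[CH:7]=[CH:6]\O` it is bonded to C9, the carbon that bears the two methyl groups. The C6-C8 bond breaks and the C9-C8 bond forms. C9-C7 drops to a single bond and C6-C7 rises to a double bond, so the product is an enol with a quaternary carbon next to the aldehyde. The forecaster pictured one transition state in which C8 would bridge C6 and C9.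

On the lengths, the forecaster reasoned that the oxygen lone pair on C6 would steady whatever deficiency builds up there as C8 leaves. It reasoned that this should help the departure of C8 and let the breaking bond stretch readily. The forecaster thought that C9 would accept the formyl group reluctantly, since a carbon with three carbon neighbours has to take on a fourth. The new bond was therefore expected to be the longer of the two at the saddle point.

On the energy, the forecaster argued that a thermal shift of a carbon group over an allyl unit would have no easy one-step route. It reasoned that the bridging arrangement would force the formyl group partly off the chain, so the barrier should stand above usual pericyclic values. The forecaster judged that the trade of a trisubstituted alkene and an aldehyde for an enol and a quaternary aldehyde would leave the two ends close in energy. The saddle point was therefore expected to lie midway along the path.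

Now the calculation, beginning with the geometry. At the saddle point the reacting atoms C6, C7, C9 and C8 form a ring of four atoms, and the path has a single stage. The vibration that carries the molecule over the top has a single imaginary frequency of 613i cm-1. For scale, the bond to be broken starts with C6-C8 measuring 1.52 Å at the reactant end of the path. The optimised saddle point has C6-C8 measuring 2.01 Å at the transition state. The forecast of 2.05 Å for C6-C8 is 0.04 Å longer than the calculated value and counts as a hit. The other bond to the formyl carbon appears in the same structure with C9-C8 measuring 2.07 Å. For this distance, the forecast of 2.25 Å for C9-C8 is 0.18 Å longer than the calculated value.

How far have the bonds come in terms of bond order? A convention is needed at this point: charges are IAO charges and bond orders are Wiberg bond orders in the IAO basis. The formyl carbon is tied to the chain by a bond order of 0.42 for C6-C8 at the transition state and a bond order of 0.41 for C9-C8. Along the chain itself the computed values are a bond order of 1.17 for C6-C7 and a bond order of 1.21 for C9-C7. Counted as progress, the two forming and breaking bonds have made 49% of their change in bond order on average. Regarding the place of the saddle point on the path, the blind forecast that the transition state would be central holds: this is a central transition state.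

What remains is the energy, and here too a convention comes in: the level is B3LYP-D3(BJ)/def2-SVP in the gas phase and the energies are given in electronic energy, unless something else is named; a barrier is counted from the minimum at the reactant end of the path. The two ends of the path are separated by a reaction energy in electronic energy between the minima at the two ends of the path at B3LYP-D3(BJ)/def2-SVP in the gas phase that comes to -5.6 kcal/mol. At this level the reaction runs further downhill than the forecaster expected in judging the ends close in energy. Single points on the same geometries yield a barrier in electronic energy above the minimum at the reactant end of the path at M06-2X/def2-TZVP//B3LYP-D3(BJ)/def2-SVP in the gas phase that comes to 54.2 kcal/mol. A further functional delivers a barrier in electronic energy above the minimum at the reactant end of the path at ωB97M-V/def2-TZVP//B3LYP-D3(BJ)/def2-SVP in the gas phase that comes to 56.5 kcal/mol. The level of the geometry itself has a barrier in electronic energy above the minimum at the reactant end of the path at B3LYP-D3(BJ)/def2-SVP in the gas phase that comes to 53.1 kcal/mol. As to the height of the climb, the blind forecast of 45.0 kcal/mol for the barrier in electronic energy above the minimum at the reactant end of the path at B3LYP-D3(BJ)/def2-SVP in the gas phase lies 8.1 kcal/mol under the calculated value.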